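`c1cc(OC(F)(F)F)ccc1Oc1c(c(C)nn1C)/C=N\OCc1[c:7]([Cl:5])c(CC)nn1C.C[S-:1]`

In the substrate the ring carbon C7 bears the chlorine Cl5, and the two ring carbons next to it bear an ethyl group and a methylene arm. That ring has five atoms, two of them adjacent nitrogens, and one of those nitrogens carries a methyl group. The arm runs on through an oxygen and a carbon-nitrogen double bond to a second ring of the same size, which carries an aryloxy group with a trifluoromethoxy substituent. The other partner is the methanethiolate, a methyl group on a sulfur S1 that bears the negative charge. The reaction is drawn as `c1cc(OC(F)(F)F)ccc1Oc1c(c(C)nn1C)/C=N\OCc1[c:7]([Cl:5])c(CC)nn1C.C[S-:1]>>n1(C)nc(CC)[c:7]([S:1]C)c1CO/N=C\c1c(n(nc1C)C)Oc1ccc(cc1)OC(F)(F)F.[Cl-:5]`.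

The step is an attack of an anionic nucleophile on an aromatic carbon that carries a halogen.

C7-S1 forms and C7-Cl5 breaks, and chloride is the second product.

How hard should this attack be? The forecaster reasoned that C7 was the most electron-rich carbon of its ring. It argued that no group on that ring could take up the incoming charge well. It thought the thiolate only moderately strong as a nucleophile because its charge was well stabilised. It expected a fairly deep minimum for the two partners, and it reasoned that this would raise the barrier. The forecaster concluded that all these points should push the barrier up.

What should the transition state look like? The forecaster judged that a ring so poor at holding charge would need substantial departure of chloride before it could tolerate the incoming sulfur. It expected a strongly stretched carbon-chlorine bond at the saddle point and a forming carbon-sulfur bond clearly longer than in the product.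

What do the two bonds measure? The calculation yields C7-Cl5 of length 1.72 Å at the reactant end of the path. The saddle point shows lengths of 2.27 Å for C7-S1 and 1.87 Å for C7-Cl5 in the transition structure. The product side has C7-S1 measuring 1.75 Å in the path's last minimum. The blind guess of 2.15 Å for C7-S1 at the saddle was 0.12 Å too short. The guess of 2.20 Å for C7-Cl5 came out 0.33 Å too long.

GFN2-xTB gave both the charges and the Wiberg bond orders. How far has each bond changed at the saddle point? The two bonds carry a bond order of 0.40 for C7-S1 in the transition state and a bond order of 0.82 for C7-Cl5. Which partner gives electrons? The methanethiolate has given up charge at the transition state, and the substrate has taken up charge at the saddle point.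

How large is the barrier?

A neural network potential named OrbMol v2 provided both geometries and energies.

Counting starts at the complex of both partners, with gas-phase electronic energy, unless noted. The step faces a 27.8 kcal/mol barrier. The blind forecast of 31.0 kcal/mol for the barrier proved 3.2 kcal/mol too high. The path was traced from one initial conformer.

And the energy of the whole step? The exchange of chlorine for sulfur comes out with a reaction energy of -34.5 kcal/mol from one end of the path to the other, where the products stay together as one complex. The potential approximates ωB97M-V with def2-TZVPD. To match DFT on steps of this kind, the energy of the saddle point was lowered by three tenths of a kcal/mol.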